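Student: How high is the barrier when `[CH2:7]=[C:8](C)N` and `C=[C:1](C)[C:5](C)=O` combine to give `C=C(C)C[C@@](C)(N)C(C)=O`, and what does the saddle point look like?

The forecaster thought at once that the barrier should be very high. It reasoned that a double bond would have to be wedged into a single bond through a four-centre arrangement with poor orbital overlap, and that no metal would be there to help. The forecaster argued that the bond to be broken joins two trigonal carbons and would be strengthened by conjugation, so that breaking it should cost a great deal. The forecaster judged that the amino group would make C7 the nucleophilic end of its molecule, and that the acyl carbon would nevertheless go to the other end. Polar stabilisation was therefore expected to help little. For the geometry, the forecaster pictured the acyl group in transit between its old partner and its new one. The old bond to C5 should then be substantially stretched, and the new bond to C5 should still be long. The forecaster reasoned that these two bonds would be roughly equally developed, and it concluded that the transition state should be central.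

Now let us read the labelled reaction, `C[C:8](N)=[CH2:7].C=[C:1](C)[C:5](C)=O>>C=[C:1](C)[CH2:7][C@@:8](C)(N)[C:5](C)=O`. C5 is the carbonyl carbon of the acetyl group, and C1 is the alkene carbon that carries it in the reactant. C8 bears the amino group and a methyl group, and C7 is the methylene end beside it. Between reactants and product, C5-C8 forms, C1-C7 forms and C5-C1 breaks. C8-C7 drops to a single bond. The reacting atoms form a ring of four atoms at the transition state.

The RGD1 data set gives the saddle point and the energies: electronic energies at B3LYP-D3/TZVP in the gas phase, each side as the set optimised it, each molecule on its own. Ours, on the set's geometries, are the bond orders (Wiberg, IAO basis) and the IAO charges, at B3LYP-D3(BJ)/def2-SVP. The set assigned the saddle point to this reaction with a trained classifier, and it reports no path followed from it at a DFT level.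

Take the new bond to the acyl carbon to begin with. The optimised saddle point has C5-C8 at 1.76 Å at the transition state, with a bond order of 0.64 for C5-C8. On that distance, the forecast of 2.15 Å for C5-C8 came out 0.39 Å too long. The bond that the acyl group gives up comes next: the geometry shows C5-C1 at 1.70 Å, with a bond order of 0.71 for C5-C1. The forecast of 2.10 Å for C5-C1 came out 0.40 Å too long. The other new bond closes the ring, and here the structure has C1-C7 at 2.00 Å.

How far has each bond come? In shares of the change in bond order, C5-C8 has made 69% of its change in bond order, C1-C7 has made 41% of its change in bond order, and C5-C1 has made 30% of its change in bond order. Over all three, on average the three forming and breaking bonds stand at 47% of their change in bond order. As to where the saddle point stands between the two sides, the blind forecast that the transition state would be central holds: this is a central transition state.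

That leaves the energies. The product side shows a reaction energy that comes to -13.3 kcal/mol. For the way back, the data set has a reverse barrier above the product that comes to 86.3 kcal/mol. Your question on the height is answered by a barrier above the separate reactants that comes to 73.0 kcal/mol. For this height, the blind forecast of 90.0 kcal/mol for the barrier came out 17.0 kcal/mol too high.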